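Exam question: for the step `[CH:3]#[N+:9][O-:1].CS[C:7]1=[CH:4]C(=O)CCC1>>CS[C@:7]12CCCC(=O)[C@H:4]1[O:1][N:9]=[CH:3]2`, in which partner A is `[CH:3]#[N+:9][O-:1]`, which bears O1, C3 and N9, and partner B is `CS[C:7]1=[CH:4]C(=O)CCC1`, which bears C4 and C7, which bonds change, how far has each come at the transition state, and how high is the barrier?

The answer opens with the frontier orbitals: the calculation places the HOMO of partner A at -7.5 eV at B3LYP-D3(BJ)/def2-SVP and the LUMO of partner A at 0.3 eV at B3LYP-D3(BJ)/def2-SVP. Partner B has the HOMO of partner B at -6.3 eV at B3LYP-D3(BJ)/def2-SVP and the LUMO of partner B at -1.3 eV at B3LYP-D3(BJ)/def2-SVP. Which filled orbital and which empty orbital on the opposite partner stand closest? In the computed orbital energies, the gap from the HOMO of partner A to the LUMO of partner B at B3LYP-D3(BJ)/def2-SVP, 6.2 eV, is smaller than the gap from the HOMO of partner B to the LUMO of partner A at B3LYP-D3(BJ)/def2-SVP, 6.7 eV.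

Now the drawn structures. As drawn, from left to right, this step is a 1,3-dipolar cycloaddition of a nitrile oxide to an alkene. C3 carries one hydrogen and is triply bonded to N9, which bears a formal positive charge, while O1 bears a formal negative charge. C7 carries the methylthio group. C4 carries one hydrogen and stands next to the ketone carbon. Two bonds form, C3-C7 and O1-C4. C7-C4 drops to a single bond, and C3-N9 goes from triple to double. In the product, O1, N9, C3, C7 and C4 make up a new five-membered ring, which shares C7-C4 with the six-membered ring of partner B.

Three questions stay open. Do the bonds change in one stage or in two? Which new bond has come further at the saddle point? Where between reactants and product does that point lie?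

The optimised transition state has 2.06 Å for C3-C7 and 2.34 Å for O1-C4 at the transition state. The finished ring has C3-C7 at 1.50 Å at the product end of the path and O1-C4 at 1.42 Å. Here, by bond order is meant the Wiberg bond order in the IAO basis, at B3LYP-D3(BJ)/def2-SVP. In these terms, C3-C7 stands at 40% of its change in bond order at the transition state, and O1-C4 stands at 24% of its change in bond order. The two old multiple bonds show a C7-C4 bond order of 1.46 and a C3-N9 bond order of 2.09. Along the path O1-C4 lags behind C3-C7. Even so, along the path the bonds change in one stage. As for its place on the path, the saddle point is early.

How high is the climb to this point? For the energies, unless something else is named, barriers are counted from the separated molecules and given in electronic energy, in the gas phase, at ωB97X-D/def2-SVP//B3LYP-D3(BJ)/def2-SVP. The step has a 22.3 kcal/mol barrier at ωB97X-D/def2-SVP//B3LYP-D3(BJ)/def2-SVP in the gas phase, in electronic energy, above the separated molecules.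

What does it cost to bend each partner into its shape at the saddle point? In the calculation, the electronic distortion energy of partner A at B3LYP-D3(BJ)/def2-SVP in the gas phase, 23.1 kcal/mol, is larger than that of partner B, 11.1 kcal/mol. Set against this cost stands an electronic interaction energy of -16.0 kcal/mol between the two distorted partners at the transition state at B3LYP-D3(BJ)/def2-SVP in the gas phase.

Where does the step end? The calculation closes the path with a reaction energy of -35.2 kcal/mol at ωB97X-D/def2-SVP//B3LYP-D3(BJ)/def2-SVP in the gas phase, in electronic energy, between the separate, relaxed molecules of the two sides.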